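What bonds change in the step `N#Cc1ccc([C:9]([S:3][CH2:8][CH:1]=[CH2:7])=[CH2:4])cc1>>N#Cc1ccc([C:9](=[S:3])[CH2:4][CH2:7][CH:1]=[CH2:8])cc1`, and what barrier does the calculation give for it?

C4-C7 is the bond to be made and S3-C8 the bond to be broken. C4 and C7 are both terminal methylene carbons of the reactant, each held by a double bond, C4 to C9 and C7 to C1. Reading along the reactant from one of these ends to the other gives the chain C4, C9, S3, C8, C1, C7: six atoms joined by five bonds, with S3-C8 as the middle bond. S3 is a sulfide sulfur, bonded to C9 on one side and to the methylene carbon C8 on the other. C9 also carries the aryl ring, and the cyano group stands para to C9 on that ring; neither has a bond that changes.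

The other four changes can be read off the valences. S3-C8 is lost at S3, so C9-S3 rises to a double bond and the product is a thioketone. C4-C9 drops to a single bond, and C9 has four bonds in the product. At the other end of the chain, C8-C1 rises to a double bond and C1-C7 drops to a single bond. Curved arrows drawn round the chain cover all of this: one from the C4-C9 double bond into C4-C7, one from S3-C8 into C9-S3, and one from the C1-C7 double bond into C8-C1. The three carbons C8, C1 and C7 thus remain an allyl unit, attached through C8 in the reactant and through C7 in the product. C9 of the product bears the aryl ring, the sulfur and the chain C4, C7, C1, C8, which ends in a vinyl group.

In the optimised transition state the reacting atoms form a ring of six atoms, in a boat shape. What remains is the height of this step.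

Energies are electronic, at B3LYP-D3(BJ)/def2-SVP; the barrier is counted from the minimum at the reactant end of the path; each number in a solvent rests on single points at the gas-phase geometries and is set against the gas phase; 0.5 kcal/mol or less counts as about the same. For this rearrangement the calculation gives a barrier of 22.3 kcal/mol in the gas phase. With the conductor-like model, acetonitrile lowers the barrier by 1.4 kcal/mol; toluene lowers it by 0.7 kcal/mol. With SMD, acetonitrile lowers the barrier by 1.8 kcal/mol; toluene lowers it by 1.1 kcal/mol. For each solvent the two continuum models, the conductor-like one and SMD, give barriers within 0.5 kcal/mol of each other. Charges are IAO charges. The labelled atoms are the sulfur S3, the carbons C9 and C4 of the vinyl unit, and the carbons C8, C1 and C7 of the allyl unit; at them C4-C7 forms, S3-C8 breaks, C9-S3 rises to a double bond, C8-C1 rises to a double bond, C4-C9 drops to a single bond and C1-C7 drops to a single bond. At the transition state the labelled atoms bear 0.18 e less charge, signs aside, than at the reactant end of the path. Of every 100 steps computed alike whose labelled atoms bear over 0.10 e less charge, signs aside, at the transition state, acetonitrile in the conductor-like model lowers the barrier in 31, leaves it about the same in 36 and raises it in 33: this step is one of the 31 with the lower barrier; in SMD acetonitrile lowers this step's barrier. This step's gas-phase barrier is better taken from ωB97M-V/def2-TZVP, which on the same geometries gives 30.2 kcal/mol.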